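`OC[C@H:8]([CH2:5][CH:4]=[CH2:7])[CH:6]=[CH2:3]>>OC/[CH:8]=[CH:6]\[CH2:3][CH2:7][CH:4]=[CH2:5]`

`c1ccc(O[C@@H:8]([CH2:5][CH:4]=[CH2:7])[CH:6]=[CH2:3])cc1>>c1ccc(O/[CH:8]=[CH:6]\[CH2:3][CH2:7][CH:4]=[CH2:5])cc1`

Read from left to right, both reactions drawn here are of one class: each is a Cope rearrangement.

The one change between the two structures is the group on C8: the hydroxymethyl member carries a hydroxymethyl group there, bound through its carbon, and the phenoxy member carries a phenoxy group, bound through its oxygen. Each reactant is an open-chain diene. C8 bears that group and one hydrogen, and it links a vinyl unit, made of C6 and C3, to an allyl unit, made of C5, C4 and C7. In both members, C7-C3 forms and C5-C8 breaks. In the same step, C6-C3 and C7-C4 each drop to a single bond, while C8-C6 and C4-C5 each rise to a double bond. The varied group therefore stands directly on a reacting atom, at one end of the bond that breaks, and it stays bound to C8 throughout. Each product is an open chain of six carbons, running C8, C6, C3, C7, C4, C5, with a terminal alkene at C4-C5 and a cis alkene at C8-C6. The hydroxymethyl member gives an allylic alcohol, and the phenoxy member gives an enol ether of phenol.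

At 1.0 kcal/mol or less a gap counts as too close to call; the geometries come from the gas phase for both media; all barriers here are electronic energies from one level, B3LYP-D3(BJ)/def2-SVP; the two barriers have one kind of zero: the reactant at its lowest located minimum.

For the hydroxymethyl member the barrier in the gas phase is 33.6 kcal/mol, for the phenoxy member it is 31.3 kcal/mol; between the two lies a gap of 2.3 kcal/mol, the phenoxy member being the lower.

In a conductor-like polarizable continuum model of toluene the calculation gives 33.2 kcal/mol for the hydroxymethyl member and 31.4 kcal/mol for the phenoxy member: the two lie 1.8 kcal/mol apart, and the phenoxy member has the lower barrier.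

Between the gas phase and the conductor-like model of toluene the two barriers move by -0.4 kcal/mol (the hydroxymethyl member) and +0.1 kcal/mol (the phenoxy member); with its sign, as the phenoxy member's barrier less the hydroxymethyl member's, the gap reads -2.3 kcal/mol and then -1.8 kcal/mol: a move of 0.5 kcal/mol.

Over 249 counted pairs, made of 192 reactions of this class, the sizes of the moves have these medians: 0.1 kcal/mol for a barrier, 0.1 kcal/mol for a gap; for eight of ten gaps the move is 0.3 kcal/mol or less; among the 150 pairs with a called gap in the gas phase the order is the same in the conductor-like model of toluene for 146, the other way round for none and too close to call for 4; the count holds this pair too.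

When a further pair of the class is taken up, carry the gap over from the gas phase to the conductor-like model of toluene unchanged and allow 0.3 kcal/mol, which covers eight cases of ten; a single barrier moves no further here than a gap: 0.1 kcal/mol in the median against 0.1 kcal/mol; none of these numbers says how accurate the continuum model is.

For this pair the gap's move is 0.5 kcal/mol: beyond the 0.3 kcal/mol of eight in ten; and the order stands: the lower barrier is the phenoxy member's in the gas phase and in the conductor-like model of toluene.

How often such an estimate holds was counted on some computed cases of the class; for further cases it may hold less often.

On the same geometries the more reliable ωB97M-V/def2-TZVP gives gas-phase barriers of 40.0 kcal/mol for the hydroxymethyl member and 38.4 kcal/mol for the phenoxy member.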